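The forecaster's first thought on seeing `O1[CH2:4][C@H:3]1/[CH:9]=[NH+:2]\[CH2-:7]` was that a three-membered ring would be widened into a six-membered one. As drawn, the reactant has a formal positive charge on N2 and a formal negative charge on C7. The epoxide carbon C3 is bonded directly to C9. In the product `O1[CH2:4][CH2:7][NH:2][CH:9]=[CH:3]1` no formal charge remains, and C4 sits between the oxygen and C7.

Which bonds change? C4-C3, the carbon-carbon bond of the epoxide, breaks. C4-C7 forms and closes the new ring. The whole step reads `O1[CH2:4][C@H:3]1/[CH:9]=[NH+:2]\[CH2-:7]>>O1[CH2:4][CH2:7][NH:2][CH:9]=[CH:3]1`.

How stretched would the epoxide bond be at the saddle point? The forecaster reasoned that this bond would be weak in a small ring. It thought that conjugation into the iminium part should stabilise the cleavage. The forecaster concluded that the old bond should already be clearly elongated at the top of the path.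

How close would the two carbons of the new bond be? The forecaster argued that the chain from C7 through N2 and C9 to C3 would have to bend round before C7 could reach C4. It expected this to cost some energy, and it expected the new bond to be still long at the saddle point.

Where on the path would the transition state lie? The forecaster reasoned that a charge-separated reactant and a neutral product should pull the saddle point toward the reactant side. It judged that the stretch of the old bond would offset this, so that the position should be called central.

How high would the barrier be? The forecaster thought that a ring opening assisted by a reactive ylide should need a moderate amount of energy.

Now the optimised saddle point, beginning with the epoxide bond. The starting minimum has C4-C3 at 1.48 Å at the reactant end of the path. At the top of the path the calculation finds C4-C3 at 1.90 Å at the transition state. The forecast of 2.05 Å for C4-C3 was 0.15 Å too long, which counts as a hit.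

The new bond comes next. The same structure has C4-C7 at 2.64 Å, and the finished ring shows C4-C7 at 1.53 Å at the product end of the path. On this distance, the blind forecast of 2.30 Å for C4-C7 at the transition state was 0.34 Å too short.

What moves at the saddle point? The structure has a single imaginary frequency of 654i cm-1. Within that mode, C4-C3 makes up 76% of the stretching of the two forming and breaking bonds in the imaginary mode, and C4-C7 makes up 24% of the stretching of the two forming and breaking bonds in the imaginary mode.

How far have the bonds come? A word on terms: by bond order is meant the Wiberg bond order in the IAO basis, by charge the IAO charge, at B3LYP-D3(BJ)/def2-SVP. Computed in this way, C4-C3 has made 50% of its change in bond order at the transition state, and C4-C7 has made 35% of its change in bond order. The two neighbouring bonds show a bond order of 1.31 for C7-N2 and a bond order of 1.42 for C3-C9. On average the two forming and breaking bonds stand at 42% of their change in bond order. As to the place of the saddle point on the path, the blind forecast that the transition state would be central holds: the transition state is central.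

The energy remains. For the convention, what follows is electronic energy at ωB97M-V/def2-TZVP on geometries from B3LYP-D3(BJ)/def2-SVP in the gas phase wherever nothing else is named, with each barrier counted from the minimum at the reactant end of the path. Between its two ends the step has a -56.5 kcal/mol reaction energy in electronic energy between the minima at the two ends of the path at ωB97M-V/def2-TZVP//B3LYP-D3(BJ)/def2-SVP in the gas phase. The climb from the ylide to the saddle point is a barrier in electronic energy above the minimum at the reactant end of the path at ωB97M-V/def2-TZVP//B3LYP-D3(BJ)/def2-SVP in the gas phase that comes to 33.3 kcal/mol. The blind forecast of 22.0 kcal/mol for the barrier in electronic energy above the minimum at the reactant end of the path at ωB97M-V/def2-TZVP//B3LYP-D3(BJ)/def2-SVP in the gas phase was 11.3 kcal/mol too low.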